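I begin with the groups in `N#Cc1cccc([C:3]#[N+:7][O-:8])c1.C[C:1]#[C:2]Br>>C[c:1]1[o:8][n:7][c:3](-c2cccc(C#N)c2)[c:2]1Br`. C3 bears an aryl ring, and a cyano group stands meta to that bond. C3 is joined to N7, and N7 is joined to O8. On the other partner, C1 bears a methyl group and C2 bears a bromine atom. In the product, C3-C2 is a new bond and O8-C1 is a new bond. The atoms C1, O8, N7, C3 and C2 are now linked in order, so a five-membered ring closes. The methyl group and the bromine atom stay where they were.

The step drawn here, read from left to right, is a 1,3-dipolar cycloaddition of a nitrile oxide to an alkyne.

Now I ask how high the climb should be. The forecaster reasoned that the meta cyano group should withdraw electron density from the dipole. It thought the alkyne would be somewhat poor in electrons. It judged that the pairing would be strongly matched in neither direction. It argued that an internal alkyne should react less readily than a terminal one because both carbons carry substituents. It expected the bromine atom to add resistance at C2. It expected a barrier somewhat above that of a terminal alkyne. It also expected a strongly exothermic step because two pi bonds would become two sigma bonds in an aromatic ring.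

I need a number now. What follows is electronic energy at ωB97M-V/def2-TZVP on geometries from B3LYP-D3(BJ)/def2-SVP in the gas phase, with each barrier counted from the separated molecules, wherever nothing else is named. The climb comes out as a 15.1 kcal/mol barrier at ωB97M-V/def2-TZVP//B3LYP-D3(BJ)/def2-SVP in the gas phase, in electronic energy, above the separated molecules. The blind forecast of 14.0 kcal/mol for the barrier in electronic energy above the separated molecules at ωB97M-V/def2-TZVP//B3LYP-D3(BJ)/def2-SVP in the gas phase lies 1.1 kcal/mol under the calculated value and counts as a hit.

Next I change the kind of energy and keep the same saddle point. I add zero-point energy and reach a 15.6 kcal/mol barrier at ωB97M-V/def2-TZVP//B3LYP-D3(BJ)/def2-SVP in the gas phase, in electronic energy with zero-point energy, above the separated molecules. Enthalpy brings a 15.3 kcal/mol barrier at ωB97M-V/def2-TZVP//B3LYP-D3(BJ)/def2-SVP in the gas phase, in enthalpy, above the separated molecules. Harmonic free energy brings a 27.0 kcal/mol barrier at ωB97M-V/def2-TZVP//B3LYP-D3(BJ)/def2-SVP in the gas phase, in free energy (harmonic, 1 atm), above the separated molecules. I treat the low modes separately and arrive at a 28.1 kcal/mol barrier at ωB97M-V/def2-TZVP//B3LYP-D3(BJ)/def2-SVP in the gas phase, in free energy (low modes after Grimme, 1 atm), above the separated molecules.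

The standard state of a dissolved species is a reference concentration, where a gas has a reference pressure. I switch to that reference and note a 25.1 kcal/mol barrier at ωB97M-V/def2-TZVP//B3LYP-D3(BJ)/def2-SVP in the gas phase, in free energy (harmonic, 1 M), above the separated molecules. With the low modes treated again, I note a 26.2 kcal/mol barrier at ωB97M-V/def2-TZVP//B3LYP-D3(BJ)/def2-SVP in the gas phase, in free energy (low modes after Grimme, 1 M), above the separated molecules.

Now I keep the geometries and swap the method. With the saddle point and the minima on both sides kept as optimised at B3LYP-D3(BJ)/def2-SVP, the barrier in electronic energy above the separated molecules in the gas phase comes to 11.3 kcal/mol at B3LYP-D3(BJ)/def2-SVP, 15.4 kcal/mol at M06-2X/6-31G(d), 14.1 kcal/mol at PBE0-D3(BJ)/def2-TZVP, 15.7 kcal/mol at ωB97X-D/def2-SVP and 15.1 kcal/mol at ωB97M-V/def2-TZVP. I hold each one beside the geometry's own method. Set against B3LYP-D3(BJ)/def2-SVP, M06-2X/6-31G(d)//B3LYP-D3(BJ)/def2-SVP raises the barrier, counted from the separated molecules, by 4.1 kcal/mol; both barriers are in electronic energy in the gas phase. Then, set against B3LYP-D3(BJ)/def2-SVP, PBE0-D3(BJ)/def2-TZVP//B3LYP-D3(BJ)/def2-SVP raises the barrier, counted from the separated molecules, by 2.8 kcal/mol; both barriers are in electronic energy in the gas phase. Then, set against B3LYP-D3(BJ)/def2-SVP, ωB97X-D/def2-SVP//B3LYP-D3(BJ)/def2-SVP raises the barrier, counted from the separated molecules, by 4.4 kcal/mol; both barriers are in electronic energy in the gas phase.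

Last, I look at where the step leads. I start from a reaction energy of -76.7 kcal/mol at B3LYP-D3(BJ)/def2-SVP in the gas phase, in electronic energy, between the minima at the two ends of the path. I turn to a reaction energy of -83.1 kcal/mol at ωB97M-V/def2-TZVP//B3LYP-D3(BJ)/def2-SVP in the gas phase, in electronic energy, between the minima at the two ends of the path. I finish with a reaction energy of -88.9 kcal/mol at ωB97M-V/def2-TZVP//B3LYP-D3(BJ)/def2-SVP in the gas phase, in electronic energy, between the separate, relaxed molecules of the two sides. The blind forecast of -70.0 kcal/mol for the reaction energy in electronic energy between the separate, relaxed molecules of the two sides at ωB97M-V/def2-TZVP//B3LYP-D3(BJ)/def2-SVP in the gas phase lies 18.9 kcal/mol over the calculated value.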